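Which way round does the ring close when `C=[N+]([O-])C1CC1` meets `C#Cc1cccc(Cl)c1`?

Let us take it slowly, and look at what sits on each reacting atom. In `C1CC1[N+:7](=[CH2:4])[O-:2]`, N7 carries the cyclopropyl group and a formal positive charge, O2 carries the formal negative charge, and C4 is a methylene end with no substituent. In `Clc1cccc([C:6]#[CH:9])c1`, the triple bond joins C6, which bears the chlorine-substituted aryl ring, to C9, which bears a single hydrogen. So each partner offers two ends, and there are two ways to pair them.

One pairing is the path called substituted carbon at carbon: `C1CC1[N+:7](=[CH2:4])[O-:2].Clc1cccc([C:6]#[CH:9])c1>>Clc1cccc([C:6]2=[CH:9][O:2][N:7](C3CC3)[CH2:4]2)c1`. Here C4-C6 forms and O2-C9 forms, and the aryl-bearing carbon ends up bonded to C4. The other pairing is the path called substituted carbon at oxygen: `C1CC1[N+:7](=[CH2:4])[O-:2].Clc1cccc([C:6]#[CH:9])c1>>Clc1cccc([C:6]2=[CH:9][CH2:4][N:7](C3CC3)[O:2]2)c1`. Here C4-C9 forms and O2-C6 forms, and the aryl-bearing carbon ends up bonded to O2. Either way a five-membered ring closes, with oxygen and nitrogen side by side: `Clc1cccc(C2=CON(C3CC3)C2)c1` on one path, `Clc1cccc(C2=CCN(C3CC3)O2)c1` on the other.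

What could one foresee from the drawings alone? The forecaster reasoned that the chlorine would make the alkyne an electron-poor partner. It reasoned that the large orbital lobes would sit on the terminal carbon C9. The forecaster thought that C4 would be the electrophilic end of the nitrone, and that pairing C4 with C9 would be the decisive interaction. The aryl ring would then sit next to oxygen, which the forecaster mistakenly took to put it further from the cyclopropyl group, though C6 ends up the same number of bonds from N7 in either closure. The other closure should pair the smaller lobes with C4 and, on that mistaken view of the distances, should bring the aryl ring close to the nitrogen substituent. The forecaster expected that the substituted carbon at oxygen path would have the lower barrier, and it expected a definite gap between the two paths.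

Unless the sentence names something else, read every energy as electronic energy at ωB97M-V/def2-TZVP on geometries from B3LYP-D3(BJ)/def2-SVP in the gas phase and every barrier as measured from the separated molecules. The blind forecast that the substituted carbon at oxygen path would have the lower barrier holds: the barrier in electronic energy above the separated molecules at ωB97M-V/def2-TZVP//B3LYP-D3(BJ)/def2-SVP in the gas phase on the substituted carbon at carbon path, 14.1 kcal/mol, is higher than that on the substituted carbon at oxygen path, 12.6 kcal/mol. As to the size of the gap, the blind forecast of 1.5 kcal/mol for the gap by which the substituted carbon at oxygen path would lie below the other, both barriers taken in electronic energy above the separated molecules at ωB97M-V/def2-TZVP//B3LYP-D3(BJ)/def2-SVP in the gas phase, came out exactly right, which counts as a hit.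

Now let us walk along each path to its transition state, where the reacting atoms form a ring of five atoms. Bond orders are Wiberg bond orders in the IAO basis and charges are IAO charges, at B3LYP-D3(BJ)/def2-SVP. The transition state is early in both paths.

Take the pairing that puts the aryl-bearing carbon on C4. C4-C6 stands at 33% of its change in bond order at the transition state of the substituted carbon at carbon path, and O2-C9 stands at 34% of its change in bond order. In the calculation, O2-C9 and C4-C6 are about equally far along at the transition state of the substituted carbon at carbon path.

Turn to the rival pairing. C4-C9 stands at 40% of its change in bond order at the transition state of the substituted carbon at oxygen path, and O2-C6 stands at 21% of its change in bond order. Here C4-C9 is further along than O2-C6 at the transition state of the substituted carbon at oxygen path.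

Setting the two paths side by side, the substituted carbon at oxygen path is favoured over the substituted carbon at carbon path, of the paths computed. The computed gap is plain: the barrier in electronic energy above the separated molecules at ωB97M-V/def2-TZVP//B3LYP-D3(BJ)/def2-SVP in the gas phase of the substituted carbon at carbon path lies 1.5 kcal/mol above that of the substituted carbon at oxygen path.

What sets the two transition states apart? Begin with the oxygen: the charge on O2 at the transition state of the substituted carbon at oxygen path, -0.45 e, is more negative than that at the transition state of the substituted carbon at carbon path, -0.42 e. At the methylene end, the charge on C4 at the transition state of the substituted carbon at oxygen path, -0.19 e, and that at the transition state of the substituted carbon at carbon path, -0.18 e, are about the same.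

Next come the alkyne carbons. One transition state carries a charge of -0.23 e on C9 at the transition state of the substituted carbon at oxygen path and a charge of 0.00 e on C6. The other carries a charge of -0.10 e on C6 at the transition state of the substituted carbon at carbon path and a charge of -0.13 e on C9.

Then look at the products: the reaction energy in electronic energy between the separate, relaxed molecules of the two sides at ωB97M-V/def2-TZVP//B3LYP-D3(BJ)/def2-SVP in the gas phase on the substituted carbon at oxygen path, -52.6 kcal/mol, is lower than that on the substituted carbon at carbon path, -51.1 kcal/mol.

A final comparison returns to the barriers: the barrier in electronic energy above the separated molecules at B3LYP-D3(BJ)/def2-SVP in the gas phase on the substituted carbon at oxygen path, 6.7 kcal/mol, is lower than that on the substituted carbon at carbon path, 9.7 kcal/mol.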